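In `Cl[C:5]#[N+:9][O-:4]` the carbon C5 carries a chlorine atom and is joined through N9 to the oxygen O4, which bears the formal negative charge. In `CC(=O)OC[CH:2]=[C:3](C)C` the alkene carbon C3 carries two methyl groups, while C2 carries one hydrogen and the methylene group that leads to the acetate ester. C5-C3 forms and O4-C2 forms in the same step, and a ring of five atoms results in `CC(=O)OC[C@@H:2]1[O:4][N:9]=[C:5](Cl)[C:3]1(C)C`. In the drawn product C3 is a quaternary carbon next to the chlorine-bearing C5, and C2 is a stereocentre bonded to O4.

The forecaster reasoned that joining C5 to the carbon with two methyl groups would press the chlorine and the methyl groups toward each other. It reasoned that the ester, one carbon away from C2, would neither steer the addition nor add much to the climb. The chlorine was expected to make the dipole somewhat more reactive toward a trisubstituted alkene. On balance the forecaster expected a climb above that of a simple nitrile oxide with a monosubstituted alkene. For the reaction energy the forecaster reasoned that two new sigma bonds would be bought with a carbon-carbon pi bond and the pi system of the dipole, and that the quaternary centre would take back a part of the release.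

A convention is needed at this point: energies are given in electronic energy at ωB97M-V/def2-TZVP//B3LYP-D3(BJ)/def2-SVP in the gas phase, unless something else is named, and a barrier is counted from the separated molecules. For the saddle point the calculation finds a barrier in electronic energy above the separated molecules at ωB97M-V/def2-TZVP//B3LYP-D3(BJ)/def2-SVP in the gas phase that comes to 10.8 kcal/mol. The blind forecast of 16.0 kcal/mol for the barrier in electronic energy above the separated molecules at ωB97M-V/def2-TZVP//B3LYP-D3(BJ)/def2-SVP in the gas phase was 5.2 kcal/mol too high. The two sides of the step are separated by a reaction energy of -61.2 kcal/mol in electronic energy between the separate, relaxed molecules of the two sides at ωB97M-V/def2-TZVP//B3LYP-D3(BJ)/def2-SVP in the gas phase. Regarding this second quantity, the blind forecast of -42.0 kcal/mol for the reaction energy in electronic energy between the separate, relaxed molecules of the two sides at ωB97M-V/def2-TZVP//B3LYP-D3(BJ)/def2-SVP in the gas phase was 19.2 kcal/mol too high.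

The same saddle point can be quoted in other kinds of energy. With the vibrational ground level included, going from electronic energy to electronic energy with zero-point energy at B3LYP-D3(BJ)/def2-SVP in the gas phase moves the barrier, counted from the separated molecules, by 0.9 kcal/mol, which counts as about the same. One kind further, going from electronic energy to enthalpy at B3LYP-D3(BJ)/def2-SVP in the gas phase moves the barrier, counted from the separated molecules, by 0.1 kcal/mol, which counts as about the same. The free energy of activation is the difference in free energy between the saddle point and the starting molecules, and it is the quantity that enters a rate expression. For this system, going from electronic energy to free energy (harmonic, 1 atm) at B3LYP-D3(BJ)/def2-SVP in the gas phase raises the barrier, counted from the separated molecules, by 14.5 kcal/mol. The resulting value is a barrier in free energy (harmonic, 1 atm) above the separated molecules at ωB97M-V/def2-TZVP//B3LYP-D3(BJ)/def2-SVP in the gas phase that comes to 25.3 kcal/mol. Treating the low modes differently leads to a barrier in free energy (low modes after Grimme, 1 atm) above the separated molecules at ωB97M-V/def2-TZVP//B3LYP-D3(BJ)/def2-SVP in the gas phase that comes to 24.7 kcal/mol.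

The level of theory is the other choice. Side by side, on the geometries optimised at B3LYP-D3(BJ)/def2-SVP, the saddle point's and those of the minima on both sides, the barrier in electronic energy above the separated molecules in the gas phase comes to 5.0 kcal/mol at B3LYP-D3(BJ)/def2-SVP, 10.2 kcal/mol at M06-2X/6-311+G(d,p), 6.2 kcal/mol at PBE0-D3(BJ)/def2-SVP, 9.0 kcal/mol at PBE0-D3(BJ)/def2-TZVP and 10.8 kcal/mol at ωB97M-V/def2-TZVP. Against the geometry's own level, in electronic energy in the gas phase, the change from B3LYP-D3(BJ)/def2-SVP to M06-2X/6-311+G(d,p)//B3LYP-D3(BJ)/def2-SVP raises the barrier, counted from the separated molecules, by 5.2 kcal/mol. Within one functional and two basis sets, in electronic energy in the gas phase, the change from B3LYP-D3(BJ)/def2-SVP to PBE0-D3(BJ)/def2-SVP//B3LYP-D3(BJ)/def2-SVP raises the barrier, counted from the separated molecules, by 1.2 kcal/mol, and in electronic energy in the gas phase, the change from B3LYP-D3(BJ)/def2-SVP to PBE0-D3(BJ)/def2-TZVP//B3LYP-D3(BJ)/def2-SVP raises the barrier, counted from the separated molecules, by 4.0 kcal/mol. Changing the standard state as well, the calculation arrives at a barrier in free energy (low modes after Grimme, 1 M) above the separated molecules at ωB97M-V/def2-TZVP//B3LYP-D3(BJ)/def2-SVP in the gas phase that comes to 22.8 kcal/mol.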